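`CO/[CH:5]=[CH:3]/[C:1](c1ccccc1)=[CH:9]\[CH3:2]`

Start with the drawing, and ask what sits on the reacting atoms. C2 is a methyl carbon on C9, C1 carries a phenyl ring, and C5 carries a methoxy group. Here is the step: `CO/[CH:5]=[CH:3]/[C:1](c1ccccc1)=[CH:9]\[CH3:2]>>CO[CH2:5]/[CH:3]=[C:1](/c1ccccc1)[CH:9]=[CH2:2]`. The step drawn here, read from left to right, is a [1,5]-sigmatropic hydrogen shift.

What must change? The H2-C2 bond breaks and the H2-C5 bond forms. C2-C9 and C1-C3 each rise to a double bond, while C9-C1 and C3-C5 each drop to a single bond.

How hard should that be? The forecaster reasoned that the chain would have to turn about C1-C3, with a conformational cost folded into the barrier. It reasoned that a hydrogen shared between two carbons in a bent arrangement would be the main cost of the step. The forecaster judged that the methoxy group on C5 and the phenyl ring on C1 would trim that barrier a little.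

And where should the step end? The forecaster argued that the product would give up the conjugation of the oxygen lone pair and some alkene substitution, and that it would gain a bare terminal methylene. Such a product should be somewhat less stable than the reactant, so the step would run modestly uphill.

Now, which barrier do you quote? Unless something else is named, an energy here is an electronic energy at ωB97M-V/def2-TZVP on geometries from B3LYP-D3(BJ)/def2-SVP in the gas phase and a barrier is counted from the reactant at its lowest located minimum. The saddle point stands at a barrier of 42.6 kcal/mol in electronic energy above the reactant at its lowest located minimum at ωB97M-V/def2-TZVP//B3LYP-D3(BJ)/def2-SVP in the gas phase. The blind forecast of 36.0 kcal/mol for the barrier in electronic energy above the reactant at its lowest located minimum at ωB97M-V/def2-TZVP//B3LYP-D3(BJ)/def2-SVP in the gas phase came out 6.6 kcal/mol too low.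

Is that the whole story? Go through the kinds of energy one at a time. Zero-point energy is the vibrational energy that a molecule keeps even in its lowest state. With that term in place, you reach a barrier of 39.7 kcal/mol in electronic energy with zero-point energy above the reactant at its lowest located minimum at ωB97M-V/def2-TZVP//B3LYP-D3(BJ)/def2-SVP in the gas phase. What about enthalpy? There the step shows a barrier of 39.0 kcal/mol in enthalpy above the reactant at its lowest located minimum at ωB97M-V/def2-TZVP//B3LYP-D3(BJ)/def2-SVP in the gas phase. Free energy comes next, and the harmonic treatment gives a barrier of 40.6 kcal/mol in free energy (harmonic, 1 atm) above the reactant at its lowest located minimum at ωB97M-V/def2-TZVP//B3LYP-D3(BJ)/def2-SVP in the gas phase. Treat the low modes after Grimme, and you have a barrier of 40.4 kcal/mol in free energy (low modes after Grimme, 1 atm) above the reactant at its lowest located minimum at ωB97M-V/def2-TZVP//B3LYP-D3(BJ)/def2-SVP in the gas phase. Now switch the standard state. The harmonic treatment gives a barrier of 40.6 kcal/mol in free energy (harmonic, 1 M) above the reactant at its lowest located minimum at ωB97M-V/def2-TZVP//B3LYP-D3(BJ)/def2-SVP in the gas phase. The Grimme treatment gives a barrier of 40.4 kcal/mol in free energy (low modes after Grimme, 1 M) above the reactant at its lowest located minimum at ωB97M-V/def2-TZVP//B3LYP-D3(BJ)/def2-SVP in the gas phase.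

Where does the step lead? The path has a reaction energy of 8.7 kcal/mol in electronic energy between the minima at the two ends of the path at ωB97M-V/def2-TZVP//B3LYP-D3(BJ)/def2-SVP in the gas phase. The same path has a reaction energy of 10.5 kcal/mol in electronic energy between the minima at the two ends of the path at B3LYP-D3(BJ)/def2-SVP in the gas phase. The step shows a reaction energy of 7.7 kcal/mol in electronic energy between the reactant and the product, each at its lowest located minimum at ωB97M-V/def2-TZVP//B3LYP-D3(BJ)/def2-SVP in the gas phase. The blind forecast of 4.0 kcal/mol for the reaction energy in electronic energy between the reactant and the product, each at its lowest located minimum at ωB97M-V/def2-TZVP//B3LYP-D3(BJ)/def2-SVP in the gas phase came out 3.7 kcal/mol too low.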